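Which bonds have to be made and broken in `CC/[CH:6]=[CH:1]\[CH2:9][O:7][CH:4]=[CH2:2]>>CC[C@@H:6]([CH2:2][CH:4]=[O:7])[CH:1]=[CH2:9]`? C2-C6 forms and O7-C9 breaks. One bond forms and one breaks, and every other change in the step is a change of bond order.

Which bonds change order, then? In the reactant, C2 and C4 make up the vinyl group on the ether oxygen O7, with C2 as its methylene end and C4 bonded to the oxygen. On the other side of O7 stands the methylene carbon C9, bonded to C1, and C1 carries the double bond to C6, which bears the ethyl group. C2-C4 drops to a single bond. C1-C6 drops to a single bond. C4-O7 rises to a double bond. C9-C1 rises to a double bond.

How are these atoms connected? Read in sequence, C2, C4, O7, C9, C1 and C6 make a chain of six atoms with a double bond at each end and the ether bond O7-C9 in the middle. The new bond joins the two ends of that chain and the old bond is cut at its middle. At the saddle point the reacting atoms form a ring of six atoms, in a chair.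

What comes out of it? O7 ends as the oxygen of an aldehyde, C4 as the aldehyde carbon, and C2 as the methylene group that links C4 to C6. C9 ends as the methylene end of a vinyl group on C6. C6 holds on to its ethyl group and its hydrogen, and in the product it carries four different groups, so it is a stereocentre as drawn. The product is one open chain again, and the ether linkage is gone.

Each number in a solvent rests on single points at the gas-phase geometries, in electronic energy at B3LYP-D3(BJ)/def2-SVP, and is set against the gas phase; the barrier is counted from the minimum at the reactant end of the path; up to 0.5 kcal/mol counts as about the same. The calculation gives a barrier of 26.4 kcal/mol in the gas phase. In the conductor-like model acetonitrile lowers the barrier by 0.8 kcal/mol and toluene lowers it by 0.4 kcal/mol: the second counts as about the same as in the gas phase. In SMD acetonitrile lowers the barrier by 0.4 kcal/mol and toluene lowers it by 0.3 kcal/mol: both count as about the same as in the gas phase. Which of the two continuum models is used, the conductor-like one or SMD, moves the barrier by no more than 0.5 kcal/mol for either solvent.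

By charge is meant the IAO charge. The labelled atoms are C2, C4, O7, C9, C1 and C6 as drawn, and at them C2-C6 forms, O7-C9 breaks, C4-O7 rises to a double bond, C9-C1 rises to a double bond, C2-C4 drops to a single bond and C1-C6 drops to a single bond. The labelled atoms bear 0.15 e more charge, whatever its sign, at the transition state than at the reactant end of the path. Of every 100 steps computed alike whose labelled atoms bear over 0.10 e more charge, signs aside, at the transition state, acetonitrile in the conductor-like model lowers the barrier in 64, leaves it about the same in 20 and raises it in 16: this step is one of the 64 with the lower barrier; in SMD acetonitrile leaves this step's barrier about the same.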